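`C/[N:5]=[N+:2](\C)[N-:9]C(=O)CC#N.Br[C:3]#[CH:6]>>C[N:5]1[N:2](C)[N:9](C(=O)CC#N)[CH:6]=[C:3]1Br`

`C/[N:5]=[N+:2](\C)[N-:9]C(=O)C(F)F.Br[C:3]#[CH:6]>>C[N:5]1[N:2](C)[N:9](C(=O)C(F)F)[CH:6]=[C:3]1Br`

One class holds both reactions shown: taken from left to right as drawn, either one is a 1,3-dipolar cycloaddition of an azimine to an alkyne.

The cyanomethyl member and the difluoromethyl member share one alkyne and one chain of three nitrogen atoms. On the left-hand side of each stand two separate molecules: the alkyne, with bromine on C3 and hydrogen on C6, and the azimine, with its chain N5, N2 and N9. N5 and N2 each carry a methyl group, N2 bears the positive formal charge, N9 bears the negative one, and N9 also carries an acyl group. On the right-hand side of each stands one molecule, with a ring of five atoms: N5, N2, N9, C6 and C3. Two bonds are new in both members: N5-C3 forms and N9-C6 forms. N5-N2 drops to a single bond, and C3-C6, a triple bond on the left-hand side, drops to a double bond. The two formal charges are gone on the right-hand side. The one group that is changed stands on the carbonyl carbon of the acyl group: cyanomethyl in the cyanomethyl member, difluoromethyl in the difluoromethyl member. That carbonyl carbon is bonded to N9 on both sides, which places the changed group one atom removed from N9, on none of the atoms whose bonds change and next to none of them.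

Lower means further towards the negative; at 1.0 kcal/mol or less apart, two reaction energies are too close to call; one definition serves both members: right-hand side less left-hand side, taken between the separate, relaxed molecules of the two sides; the structures of reactants and products were optimised once, at B3LYP-D3(BJ)/def2-SVP, and both levels use them; gas phase and electronic energy are common to the four reaction energies.

At B3LYP/def2-SVP, -59.6 kcal/mol is computed as the reaction energy of the cyanomethyl member, -62.1 kcal/mol as that of the difluoromethyl member; the difluoromethyl member's reaction energy is the lower of the two, by 2.5 kcal/mol.

At B3LYP-D3(BJ)/def2-SVP the cyanomethyl member shows a reaction energy of -66.4 kcal/mol, the difluoromethyl member one of -70.1 kcal/mol: a difference of 3.7 kcal/mol, and the difluoromethyl member lies lower.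

The difluoromethyl member's reaction energy less the cyanomethyl member's equals the energy of an exchange on paper, in which the difluoromethyl member's reaction runs forwards and the cyanomethyl member's backwards.

The cyanomethyl member's reaction energy shifts by -6.8 kcal/mol between B3LYP/def2-SVP and B3LYP-D3(BJ)/def2-SVP; the difluoromethyl member's shifts by -8.0 kcal/mol; the difference between the two changes by 1.2 kcal/mol, from -2.5 kcal/mol to -3.7 kcal/mol.

The count for this class covers 590 pairs built from 390 reactions: the median shift of a reaction energy is 8.0 kcal/mol in size, the median change of a difference 0.5 kcal/mol; eight in ten differences change by 0.9 kcal/mol or less; a lower member can be named at B3LYP/def2-SVP in 477 pairs: at B3LYP-D3(BJ)/def2-SVP the same member is lower in 439, the other in none, and the call is too close in 38; the pairs counted for the class include this pair.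

Given a further pair from this class, the difference at B3LYP-D3(BJ)/def2-SVP can be put equal to the one at B3LYP/def2-SVP, a rule that is off by 0.9 kcal/mol or less eight times out of ten; the lower member stays the lower in 439 of 477 pairs that can be ranked; single reaction energies are shifted at least twice as much, 8.0 kcal/mol against 0.5 kcal/mol in the median; whether either level is right in itself, these counts do not say.

For this pair the rule is off by 1.2 kcal/mol, a miss outside the 0.9 kcal/mol that covers eight pairs in ten; at B3LYP/def2-SVP as at B3LYP-D3(BJ)/def2-SVP, the lower reaction energy belongs to the difluoromethyl member.

How often such an estimate holds was counted on some computed cases of the class; for further cases it may hold less often.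

On the same geometries the more reliable ωB97M-V/def2-TZVP gives reaction energies of -65.1 kcal/mol for the cyanomethyl member and -67.0 kcal/mol for the difluoromethyl member.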